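`C[S@@:2]([CH2:7][C:3](C1CCC1)=[CH2:1])=[O:6]`

Sulfur S2 in the reactant carries three groups: a methyl group, the doubly bound oxygen O6 and the methylene carbon C7. C7 is bonded to the alkene carbon C3, which bears a cyclobutyl group and is doubly bonded to the methylene end C1. The reaction as drawn is `C[S@@:2]([CH2:7][C:3](C1CCC1)=[CH2:1])=[O:6]>>C[S:2][O:6][CH2:1][C:3](C1CCC1)=[CH2:7]`. The step drawn here, read from left to right, is a [2,3]-sigmatropic rearrangement of an allylic sulfoxide or selenoxide (the Mislow-Evans type). The sulfur of the reactant is drawn with a defined configuration. Five atoms carry the bond changes: S2, O6, C7, C3 and C1. The methyl group on S2 and the four-membered ring of the cyclobutyl group take part in none of them. One bond forms and one breaks: the new bond C1-O6 joins the oxygen to the methylene end of the alkene, and C7-S2 breaks, which parts the sulfur from its methylene carbon. Three further bonds change their order as drawn: C3-C7 rises to a double bond, C1-C3 drops to a single bond, and S2-O6 drops to a single bond. At the saddle point the reacting atoms form a ring of five atoms, S2, O6, C1, C3 and C7. The product is an isomer of the reactant with a new sulfur-oxygen-carbon chain: O6 now bears S2 and C1, S2 bears only the methyl group and O6 and is drawn with no configuration, C1 is an oxygen-bearing methylene carbon, and C7 is the methylene end of the new alkene, whose other carbon C3 still carries the cyclobutyl group. Both barriers count from the reactant at its lowest located minimum, at B3LYP-D3(BJ)/def2-SVP in the gas phase, with geometries and harmonic frequencies of that level; in this class one molecule passes through the saddle point. The energy that vibrations keep at absolute zero, the zero-point energy, differs between starting point and saddle point: that difference is added. 16.5 kcal/mol in electronic energy, 15.6 kcal/mol with zero-point energy: a correction of -0.9 kcal/mol. In the 114 reactions counted for this class the median correction is -0.7 kcal/mol, four in five from -1.0 kcal/mol to -0.5 kcal/mol. For a further reaction of the class: its electronic barrier less 0.7 kcal/mol, margin 0.3 kcal/mol: enough in at least four of five counted reactions. Here: 16.5 kcal/mol less 0.7 kcal/mol leaves 15.8 kcal/mol, against 15.6 kcal/mol computed: 0.2 kcal/mol apart, inside the margin. With the geometries unchanged, a better level, ωB97M-V/def2-TZVP, gives this step an electronic barrier of 29.6 kcal/mol.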